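`Fc1cc2[c:1]([C:8](=[O:3])[O-:9])[n:4][o:2][c:7]2cc1C1CC1`

Notes on this step. Two bonds have to break, C8-C1 and N4-O2. Bonds to make between separate atoms: none. The reaction as drawn is `Fc1cc2[c:1]([C:8](=[O:3])[O-:9])[n:4][o:2][c:7]2cc1C1CC1>>[O:3]=[C:8]=[O:9].Fc1cc([C:1]#[N:4])[c:7]([O-:2])cc1C1CC1`. As drawn, from left to right, this step is a Kemp decarboxylation, in which a 1,2-benzisoxazole-3-carboxylate loses carbon dioxide as the N-O bond breaks, drawn as one step.

Reading the left side: the ring holding C1, N4, O2 and C7 has five atoms, the fifth being an unlabelled carbon. That carbon and C7 are shared with the benzene ring, which carries the fluorine and the cyclopropyl group. C8 hangs on C1 as the carboxylate, with O3 and O9 attached and the formal negative charge on O9. N4 and O2 are bonded to each other inside the five-membered ring. On the right, C8 has gone off with O3 and O9 as carbon dioxide, C1 and N4 make up the cyano group, and O2 stands on C7 with the formal negative charge. So the drawing moves that charge from O9 to O2.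

For these notes, unless the sentence names something else, read every energy as electronic energy at B3LYP-D3(BJ)/ma-def2-SVP (with p functions on hydrogen) in a conductor-like polarizable continuum model of acetonitrile and every barrier as measured from the minimum at the reactant end of the path; the geometries were optimised in that medium too. Likewise, bond orders are Wiberg bond orders in the IAO basis.

The bonds to watch on the way up are C8-C1 and N4-O2. In the calculation, 23% of the way along the stretch of the path in which the bonds change, the electronic energy at B3LYP-D3(BJ)/ma-def2-SVP (with p functions on hydrogen) in a conductor-like polarizable continuum model of acetonitrile lies 12.2 kcal/mol above the minimum at the reactant end of the path; C8-C1 measures 1.61 Å (bond order 0.80), N4-O2 measures 1.72 Å (0.79).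

Where on the stretch does the transition state lie? The transition state lies at 57% of the stretch of the path in which the bonds change.

How high is it? The calculation gives a barrier of 21.3 kcal/mol above the minimum at the reactant end of the path, in electronic energy at B3LYP-D3(BJ)/ma-def2-SVP (with p functions on hydrogen) in a conductor-like polarizable continuum model of acetonitrile. Right beside that stands a barrier of 29.1 kcal/mol above the minimum at the reactant end of the path, in electronic energy at ωB97M-V/def2-TZVP//B3LYP-D3(BJ)/ma-def2-SVP (with p functions on hydrogen) in a conductor-like polarizable continuum model of acetonitrile.

Is that transition state early, central or late? Early or late is judged here by the bond orders: on average the two breaking bonds have come 57% of their way at the transition state (early under 40%, late over 60%), which makes it central; the place on the way, in per cent of the stretch, is a second measure.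

Which of C8-C1 and N4-O2 has come further at that saddle point? At the transition state, N4-O2 is further along than C8-C1.

And over the whole path, do C8-C1 and N4-O2 change together or one after the other? Along the path N4-O2 changes before C8-C1.

Where on the stretch does each bond reach the midpoint of its change? N4-O2 has made half of its change by 44% of the stretch of the path in which the bonds change, while C8-C1 has made half of its change by 59% of that stretch.

Seen whole, along the path the bonds change in one stage.

Back to C8-C1 and N4-O2 one more time. In the computed profile, 100% of the way along the stretch of the path in which the bonds change, the electronic energy at B3LYP-D3(BJ)/ma-def2-SVP (with p functions on hydrogen) in a conductor-like polarizable continuum model of acetonitrile lies 5.2 kcal/mol above the minimum at the reactant end of the path; C8-C1 measures 2.29 Å (bond order 0.07), N4-O2 measures 2.52 Å (0.05).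

The path goes on beyond the point at 100% of that stretch: the energy there is still 27.5 kcal/mol above the minimum at the product end of the path. The step has a reaction energy that comes to -22.3 kcal/mol between the minima at the two ends of the path, in electronic energy at B3LYP-D3(BJ)/ma-def2-SVP (with p functions on hydrogen) in a conductor-like polarizable continuum model of acetonitrile.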